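`CC[C:3](=[CH2:2])[CH:7]=[O:8].C1C[CH:1]=[CH:4]O1>>CC[C:3]1=[CH:7][O:8][C@@H:1]2CCO[C@@H:4]2[CH2:2]1`

As drawn, an enal with an ethyl group and a terminal methylene meets the ring double bond of a five-membered cyclic enol ether. Two bonds form, C2-C4 and O8-C1, and a new six-membered ring, fused to the five-membered one, appears in the product.

In the calculation, where the path begins, the two partners lie side by side in one complex.

In e, and in the order reactant end of the path, transition state, product end, the labelled atoms bear these IAO charges, at B3LYP-D3(BJ)/def2-SVP: C2 -0.25, -0.22, -0.25; C3 -0.03, -0.06, -0.07; C7 0.26, 0.14, 0.03; O8 -0.40, -0.44, -0.35; C4 0.06, 0.05, 0.09; C1 -0.23, -0.07, 0.08.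

C7 is the aldehyde carbon, placed between the carbonyl oxygen and the carbon that carries the ethyl group; among the labelled atoms C7 has become more negative by 0.12 e on the way to the transition state, more than any other.

C1 is the alkene carbon of the five-membered ring that lies away from the ring oxygen and has a ring methylene as its neighbour; on the way to the transition state C1 has become more positive by 0.16 e: the largest such shift among the labelled atoms.

Bond by bond, the Wiberg order (IAO basis, at B3LYP-D3(BJ)/def2-SVP) at the reactant end of the path, the transition state, the product end: C2-C4 0.00, 0.46, 0.99; O8-C1 0.00, 0.29, 0.93; C3-C7 1.02, 1.33, 1.79; C2-C3 1.85, 1.37, 1.01; C7-O8 1.86, 1.53, 1.05; C4-C1 1.84, 1.40, 0.97.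

C2-C4 joins the terminal methylene of the enal to the alkene carbon next to the ring oxygen, while O8-C1 joins the carbonyl oxygen to the other alkene carbon. The computed orders show that at the transition state C2-C4, which forms, has gone through 46% of its change in bond order, the most among the bonds that form or break, and O8-C1, which forms, through 30%, the least.

Over the bonds that form or break (C2-C4 and O8-C1), and not over those that only change their order, the synchronicity at the transition state comes to 0.80; at 1 all of them would have gone through the same share of their change in bond order.

Reactant end of the path, transition state, product end: in that order, the sum of the Wiberg orders of the changing bonds that end at one atom: C7 (C3-C7 and C7-O8): 2.88, 2.86, 2.84, all three within 0.10 of each other; C1 (O8-C1 and C4-C1): 1.84, 1.69, 1.90, the transition state's the lowest of the three.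

The reacting atoms form a ring of six at the endo transition state, and reaching it costs a 28.9 kcal/mol barrier in electronic energy above the separated molecules at ωB97M-V/def2-TZVP//B3LYP-D3(BJ)/def2-SVP in the gas phase.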